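`[Pd:2]([C@@H:4]([CH2:6]c1c(C)c2c(N)c(sc2nc1OC)C(=O)NCCCCCC)C(=O)OC)([Cl:3])<-[P:5](C(C)(C)C)(C)C(C)(C)C`

On both sides of this step we keep the same fused ring system, a pyridine sharing an edge with a thiophene. The methyl, the methoxy beside the ring nitrogen, the amino group and the hexyl amide on the thiophene all ride along untouched, and the methyl ester stays on C4. Here is the step on the board. `[Pd:2]([C@@H:4]([CH2:6]c1c(C)c2c(N)c(sc2nc1OC)C(=O)NCCCCCC)C(=O)OC)([Cl:3])<-[P:5](C(C)(C)C)(C)C(C)(C)C>>[PdH:2]<-1(<-[CH:4](=[CH:6]1c1c(C)c2c(nc1OC)sc(c2N)C(=O)NCCCCCC)C(OC)=O)(<-[P:5](C)(C(C)(C)C)C(C)(C)C)[Cl:3]` What happens here is a beta-hydride elimination at palladium. We begin with the metal and its partners. In the starting complex Pd2 bears di-tert-butylmethylphosphine and chloride. Geometries and energies rest on the neural network potential OrbMol v2. Now we label the chain: C4 is bonded to Pd2 and carries the ester, and its neighbour C6 carries the ring system and H6. Which atoms change partners? As drawn, Pd2-H6 forms, and C6-H6 breaks; C6 joins Pd2 as part of the bound alkene. Does the start hide any contact between the metal and that chain? At the start H6 and C6 are held by Pd2 in an agostic contact that is not drawn. How do the groups on the metal lie against one another? On Pd2, C4 lies opposite P5 at the start and the former H6 opposite Cl3 at the end, and no rearranged form was examined. Where do the ester and the ring system finish on the alkene? At the end the two groups on the bound alkene stand on opposite sides of the double bond.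

Now we walk along the path and follow the hydrogen. How far has H6 left C6 at the saddle? C6-H6 is 1.27 Å in the reactant form and 1.64 Å in the transition state. And how far has it arrived at the metal? At the saddle point Pd2-H6 is 1.55 Å, in the product form 1.53 Å. Does C6 stay within reach of Pd2 while H6 crosses? In the reactant form Pd2-C6 is 2.27 Å, at the transition state 2.24 Å. What happens to the bond from Pd2 to C4? At the transition state Pd2-C4 stands at 2.16 Å; it is 2.07 Å in the reactant form and 2.29 Å in the product form. What does the carbon chain do on its way to an alkene? C4-C6 is 1.46 Å in the reactant form, 1.41 Å in the transition structure and 1.37 Å in the product form. How do the spectator ligands respond? In the reactant form Pd2-P5 is 2.34 Å, at the saddle point 2.29 Å, in the product form 2.25 Å. At the saddle point Pd2-Cl3 comes to 2.36 Å; it is 2.33 Å in the reactant form and 2.40 Å in the product form.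

We turn to the energies. OrbMol v2 approximates ωB97M-V/def2-TZVPD, and a small network taught at this level on similar steps corrected its electronic energies. We write the reference at the top of the board. Numbers mean gas-phase electronic energy, measured from the starting minimum. The forward step takes a climb of 1.0 kcal/mol to the saddle point. One initial conformer underlies the barrier. The second minimum sits 2.9 kcal/mol below the first. One barrier of the step, forward or back, is near the error of the method. Zero-point energy is missing from the electronic energies, while a hydrogen moves in this step.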